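Which bonds change in this step, and what stands on each side of it?

Look at what sits on the reacting atoms in the drawing: `C[SiH:6](C)[C:4](c1cc(F)cc(F)c1)=[O:3]>>C[SiH:6](C)[O:3][C:4]c1cc(F)cc(F)c1`. The step drawn here, read from left to right, is a 1,2-shift of silicon from carbon to oxygen in an acylsilane.

On the left, C4 is a carbonyl carbon: it has a double bond to O3, a single bond to Si6 and a single bond to an aromatic ring. That ring is a benzene ring with two fluorine atoms, both meta to the ring carbon that bears C4. Si6 carries two methyl groups and one hydrogen, and its fourth bond goes to C4. O3 has C4 as its sole partner.

On the right stands an isomer with a different connection of the same atoms. Si6, with its two methyl groups and its hydrogen, is bound to O3, and O3 bridges silicon and carbon as a silyl ether oxygen. C4 has just two neighbours as drawn, O3 and the aromatic ring; it carries no hydrogen and no formal charge.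

The new bond is Si6-O3. The bond that is lost is Si6-C4. C4-O3 drops to a single bond.

Both levels are run on one set of geometries, from B3LYP-D3(BJ)/def2-SVP; all energies are electronic energies in the gas phase; by reaction energy is meant the difference between the reactant and the product, each at its lowest located minimum.

The reaction energy of this step is 28.3 kcal/mol at B3LYP/def2-SVP, 30.6 kcal/mol at B3LYP-D3(BJ)/def2-SVP; that is a shift of +2.3 kcal/mol.

Over 105 counted steps of this class, the median shift is +1.8 kcal/mol, with eight of ten between +0.9 kcal/mol and +2.8 kcal/mol; this step, one of those counted, lies inside that span.

As to a further step of the class, the estimate of the reaction energy at B3LYP-D3(BJ)/def2-SVP is the value at B3LYP/def2-SVP plus 1.8 kcal/mol, with a margin of 1.0 kcal/mol, as far as that span reaches from the median; the margin tells how well the one level can stand in for the other in this class, not how accurate either is.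

For this step the rule yields 28.3 kcal/mol plus 1.8 kcal/mol, that is 30.1 kcal/mol, where B3LYP-D3(BJ)/def2-SVP gives 30.6 kcal/mol, a gap of 0.5 kcal/mol, inside the margin.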